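Bonds to make and bonds to break, in `C=C[CH:6](C[C:4](C)=[O:8])[OH:9]>>C=C[C:6](C[CH:4](C)[OH:8])=[O:9]`: C4-H6 and O8-H9 form, C6-H6 and O9-H9 break. Sorted by what happens to the bonds, this step stands with steps that start from one molecule, from two public data sets, recomputed alike, in which likewise a carbon-hydrogen bond forms, a hydrogen-oxygen bond forms, a carbon-hydrogen bond breaks, a hydrogen-oxygen bond breaks, a carbon-oxygen single bond becomes a double bond and a carbon-oxygen double bond becomes a single bond. The sorting looks at the changing bonds and at which of them share an atom, at nothing beyond in the molecule; the members hold up to 10 non-hydrogen atoms.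

What is the starting molecule? `C=C[CH:6]([OH:9])C[C:4](C)=[O:8]` is an open chain of six carbons that carries a hydroxy group and a ketone. C6 is the alcohol carbon: it bears H6, the hydroxy oxygen O9, a vinyl group and a methylene carbon. C4 is the ketone carbon: it bears the doubly bonded O8, a methyl group and that same methylene carbon, the one atom between the two reacting carbons. H9 is bonded to O9.

Where do the two hydrogens go? H6 passes from C6 to C4, and H9 passes from O9 to O8. C6-O9 rises to a double bond and C4-O8 drops to a single bond.

What do the reacting atoms form at the saddle point? They form a ring of six atoms: C4, H6, C6, O9, H9 and O8, in that order.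

What is new in the product? `C=C[C:6](=[O:9])C[CH:4](C)[OH:8]` has its ketone at C6, beside the vinyl group, and its alcohol at C4, which now bears the former H6 and the hydroxy group through O8 along with the methyl group.

Barriers from the minimum at the reactant end of the path, in electronic energy, in the gas phase, on geometries optimised at B3LYP-D3(BJ)/def2-SVP. At B3LYP/def2-SVP this step's barrier is 54.1 kcal/mol, at B3LYP-D3(BJ)/def2-SVP 53.4 kcal/mol: a move by -0.7 kcal/mol. The 80 steps of its class computed alike show -0.5 kcal/mol in the median for that change, eight of ten between -1.2 kcal/mol and +0.1 kcal/mol: this step lies inside that span. A small median move, -0.5 kcal/mol: the allowance is what to mind; the barrier at B3LYP-D3(BJ)/def2-SVP of a next step computed alike is estimated by its barrier at B3LYP/def2-SVP with the class's median added, give or take 0.7 kcal/mol: in the class itself that held for eight of ten or more of the steps. With nothing added this step's barrier at B3LYP/def2-SVP lies 0.7 kcal/mol from the one at B3LYP-D3(BJ)/def2-SVP; the class's median brings it to 53.6 kcal/mol, which is 0.2 kcal/mol off: within the allowance. This step is itself among the 80 steps counted.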